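How does a hydrogen get from boron to carbon in this adduct, and how high is the barrier on that way?

Let us take it patiently, starting with the drawing: `FC(F)(F)c1ccc(C[CH:9]=[O+:8][BH3-:5])cc1>>FC(F)(F)c1ccc(C[CH2:9][O:8][BH2:5])cc1`. On the left, C9 carries one hydrogen and a methylene link to a benzene ring, and the ring holds a trifluoromethyl group para to that link. C9 is double-bonded to O8, which bears a formal plus charge. O8 is bonded to B5, which bears a formal minus charge and three hydrogens, H5 among them. On the right, the formal charges are gone: C9 holds two hydrogens, the former H5 among them, and a single bond to O8, and B5 keeps two hydrogens. The ring and its trifluoromethyl group are drawn alike on both sides.

The step drawn here, read from left to right, is a hydride shift from boron to carbon in the Lewis adduct of a borane and a carbonyl compound.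

Reading the two sides against each other, H5-C9 forms, B5-H5 breaks, and C9-O8 drops to a single bond. B5 and C9 are both bonded to O8, so H5 travels between two atoms that share one neighbour.

Two conventions come next. For the energies, energies are given in electronic energy at B3LYP-D3(BJ)/def2-SVP in the gas phase, unless something else is named, and a barrier is counted from the minimum at the reactant end of the path. For the bonds, charges are IAO charges and bond orders are Wiberg bond orders in the IAO basis.

Now to your question, in two parts. Where on the path does the transition state lie? On the computed path, the transition state comes at 1% of the stretch of the path in which the bonds change. The two forming and breaking bonds have made 5% of their change in bond order at the transition state, on average: by that measure (under 40% early, over 60% late) it is early; where it lies on the way, in per cent of the stretch, is another measure. How high does that transition state stand above the reactant end of the path? The calculation finds a barrier in electronic energy above the minimum at the reactant end of the path at B3LYP-D3(BJ)/def2-SVP in the gas phase that comes to 15.2 kcal/mol. Beside it stands a barrier in electronic energy above the minimum at the reactant end of the path at ωB97M-V/def2-TZVP//B3LYP-D3(BJ)/def2-SVP in the gas phase that comes to 13.4 kcal/mol. Along the path the bonds change in one stage.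

Look now at H5-C9 and B5-H5 inside the stretch where the bonds change. In the calculation, 27% into the stretch of the path in which the bonds change, the electronic energy at B3LYP-D3(BJ)/def2-SVP in the gas phase stands at 12.1 kcal/mol above the minimum at the reactant end of the path; H5-C9 is 1.74 Å long (bond order 0.22), B5-H5 is 1.30 Å long (0.67). Stay with H5, which the drawing moves from B5 to C9. 99% into that stretch the energy stands at -15.7 kcal/mol; H5-C9 is 1.12 Å long (bond order 0.88), B5-H5 is 2.02 Å long (0.04).

The point at 99% of that stretch is not the path's end: its energy stands 23.4 kcal/mol above the minimum at the product end of the path. The step has a reaction energy of -39.1 kcal/mol in electronic energy between the minima at the two ends of the path at B3LYP-D3(BJ)/def2-SVP in the gas phase.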